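How does a nitrile oxide add to an acrylate ester that bears a hydroxymethyl group, and how high is the barrier of that step?

In the alkene `COC(=O)[C:6](CO)=[CH2:4]`, C6 carries the ester group and a hydroxymethyl group, and C4 is a methylene end with no substituent. In the nitrile oxide `[CH:5]#[N+:8][O-:1]`, C5 carries one hydrogen and is triply bonded to N8; N8 has a formal positive charge, and O1 on N8 has a formal negative charge. The product as drawn is `COC(=O)[C@@:6]1(CO)[O:1][N:8]=[CH:5][CH2:4]1`. Its ring has five atoms: O1, N8, C5, C4 and C6. Reading round that ring shows how the two partners are joined. C5 is bonded to the methylene end C4, and O1 is bonded to C6, the carbon with the two groups. So two bonds form, C5-C4 and O1-C6. C5-N8 drops from a triple bond to a double bond, and C4-C6 drops to a single bond. The hydrogen stays on C5, and in the product N8 and O1 bear no formal charge. C6 now has four different neighbours, namely O1, C4, the ester carbon and the hydroxymethyl carbon, and it is a stereocentre. C4 is a ring methylene between C5 and C6. The ester group and the hydroxymethyl group take part in none of the bond changes as drawn. At the saddle point the reacting atoms form a ring of five atoms, and the ester carbonyl group is s-cis to the reacting C4-C6 double bond.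

Each number in a solvent rests on single points at the gas-phase geometries, in electronic energy at B3LYP-D3(BJ)/def2-SVP, and is set against the gas phase; the barrier is counted from the complex of the two partners; up to 0.5 kcal/mol counts as about the same. The calculation gives this step a barrier of 14.7 kcal/mol in the gas phase. The conductor-like model lowers the barrier by 1.8 kcal/mol in acetonitrile and lowers it by 1.0 kcal/mol in toluene. SMD lowers the barrier by 2.1 kcal/mol in acetonitrile and lowers it by 1.1 kcal/mol in toluene. The conductor-like model and SMD lie within 0.5 kcal/mol of each other in the barrier, for each solvent. The charges are IAO charges. The labelled atoms are O1, N8 and C5 of the nitrile oxide and C4 and C6 of the alkene, and at them C5-C4 and O1-C6 form, C5-N8 drops from a triple bond to a double bond, and C4-C6 drops to a single bond. The labelled atoms bear 0.18 e less charge, whatever its sign, at the transition state than at the reactant end of the path. Take 100 steps computed alike whose labelled atoms bear over 0.10 e less charge, signs aside, at the transition state: acetonitrile in the conductor-like model lowers the barrier in 30 of them, leaves it about the same in 35 and raises it in 35; this step is among the 30 with the lower barrier; in SMD acetonitrile lowers this step's barrier.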